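Two bonds have to be made in `COC(=O)[N-:5][N+:4](C)=[CH2:2].OC[C:9]#[CH:3]>>COC(=O)[N:5]1[N:4](C)[CH2:2][C:9](CO)=[CH:3]1`: C2-C9 and N5-C3. No bond has to be broken outright, yet two drawn orders change as well: C2-N4 drops to a single bond, and C9-C3, a triple bond in the alkyne, stands as a double bond in the ring. In the azomethine imine `[CH2:2]=[N+:4](C)[N-:5]C(=O)OC`, N5 carries the methoxycarbonyl group and a formal negative charge. N4 carries a methyl group and a formal positive charge, and it is double-bonded to the methylene carbon C2. In the alkyne `[CH:3]#[C:9]CO`, C3 is the terminal carbon with its hydrogen, and C9 bears the hydroxymethyl group. The chain C2, N4, N5 stays connected and enters the ring whole, and C3 and C9 bridge its two ends, C2 to C9 and N5 to C3. The product `COC(=O)[N:5]1[CH:3]=[C:9](CO)[CH2:2][N:4]1C` holds a five-membered ring with two adjacent nitrogen atoms and carries no formal charges. Going round that ring, the atoms run N5, C3, C9, C2, N4 and back to N5. The methyl group stays on N4, the methoxycarbonyl group on N5 and the hydroxymethyl group on C9, and the hydroxyl hydrogen takes no part in the drawn change.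

As drawn, from left to right, this step is a 1,3-dipolar cycloaddition of an azomethine imine to an alkyne. Along the path the bonds change in one stage. Energies are given in electronic energy at B3LYP-D3(BJ)/def2-SVP in the gas phase and a barrier is counted from the complex of the two partners, unless something else is named. For the bonds, the charges are IAO charges and the bond orders are of Wiberg's kind, in the IAO basis. Three things stay open: where the transition state lies, how high it stands, and how far the forming bonds have come there.

The pairs to look at are C2 with C9 and N5 with C3. Once 26% of the stretch of the path in which the bonds change lies behind, the electronic energy at B3LYP-D3(BJ)/def2-SVP in the gas phase has come to 16.5 kcal/mol above the complex of the two partners; C2-C9 measures 2.54 Å (bond order 0.13), N5-C3 measures 2.36 Å (0.15). Where does the transition state lie? The transition state is reached at 39% of the stretch of the path in which the bonds change. How high does it stand? The calculation gives a barrier of 17.8 kcal/mol in electronic energy above the complex of the two partners at B3LYP-D3(BJ)/def2-SVP in the gas phase, and beside it a barrier of 17.5 kcal/mol in electronic energy above the complex of the two partners at ωB97M-V/def2-TZVP//B3LYP-D3(BJ)/def2-SVP in the gas phase. How far have the two forming bonds come there? Early or late is judged here by the bond orders: on average the two forming bonds have come 25% of their way at the transition state (early under 40%, late over 60%), which makes it early; the place on the way, in per cent of the stretch, is a second measure.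

C2-C9 and N5-C3 are again the bonds to read. Once 98% of the stretch of the path in which the bonds change lies behind, the electronic energy at B3LYP-D3(BJ)/def2-SVP in the gas phase has come to 33.3 kcal/mol below the complex of the two partners; C2-C9 measures 1.56 Å (bond order 0.96), N5-C3 measures 1.52 Å (0.99). From the point at 98% of that stretch the energy has 19.3 kcal/mol yet to fall to the minimum at the product end of the path. The step has a reaction energy that comes to -52.6 kcal/mol in electronic energy between the minima at the two ends of the path at B3LYP-D3(BJ)/def2-SVP in the gas phase.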